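What does replacing a dimethoxymethyl group by an oxazol-2-yl group on the aldehyde carbon do to the barrier and the transition state of a double hydrogen transfer to that aldehyde?

Both reactions start from the same partner, `C1CC1[NH2+:9][BH3-:1]`, and both give `BNC1CC1`. The dimethoxymethyl member is drawn as `C1CC1[NH2+:9][BH3-:1].COC(OC)[CH:7]=[O:2]>>C1CC1[NH:9][BH2:1].COC(OC)[CH2:7][OH:2]`, the oxazol-2-yl member as `C1CC1[NH2+:9][BH3-:1].c1coc([CH:7]=[O:2])n1>>C1CC1[NH:9][BH2:1].c1coc([CH2:7][OH:2])n1`. In each, H9 passes from N9 to O2 and H1 passes from B1 to C7. H9-O2 and H1-C7 form, H9-N9 and B1-H1 break, and C7-O2 drops to a single bond.

What changes is the group on C7: `COC([CH:7]=[O:2])OC` carries dimethoxymethyl there, `[O:2]=[CH:7]c1ncco1` carries oxazol-2-yl. The group is attached directly to a reacting atom, the carbon that receives H1, and none of its own bonds is drawn as forming or breaking. How high is the barrier with each group? Does H1-C7, the new bond at that carbon, respond to the exchange, and does B1-H1, which gives up the same hydrogen? And what happens to H9-O2 and H9-N9 at the other end of the carbonyl group?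

The level is ωB97M-V/def2-TZVP//B3LYP-D3(BJ)/def2-SVP in the gas phase, the energies are given in electronic energy and a barrier is counted from the separated molecules, unless something else is named. With the two groups in place, from the dimethoxymethyl member to the oxazol-2-yl member the barrier in electronic energy above the separated molecules at ωB97M-V/def2-TZVP//B3LYP-D3(BJ)/def2-SVP in the gas phase goes up by 3.3 kcal/mol, from 0.2 kcal/mol to 3.5 kcal/mol.

To follow each bond at the transition state, note that the bond orders are of Wiberg's kind, in the IAO basis, at B3LYP-D3(BJ)/def2-SVP. Start at C7, where the group stands, with the two bonds that share H1. The two members are about the same in the share of its change in bond order that H1-C7 has made and the share of its change in bond order that B1-H1 has made, all at the transition state. Within each member, at the transition state of the dimethoxymethyl member, B1-H1 and H1-C7 are about equally far along, and B1-H1 and H1-C7 are about equally far along at the transition state of the oxazol-2-yl member.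

Now the hydrogen H9, starting with the new bond at O2: the share of its change in bond order that H9-O2 has made at the transition state of the dimethoxymethyl member, 23%, is smaller than that at the transition state of the oxazol-2-yl member, 31%. At N9, the share of its change in bond order that H9-N9 has made at the transition state of the dimethoxymethyl member, 23%, is smaller than that at the transition state of the oxazol-2-yl member, 30%. Setting these two bonds against each other, H9-O2 and H9-N9 are about equally far along at the transition state of the dimethoxymethyl member, and H9-O2 and H9-N9 are about equally far along at the transition state of the oxazol-2-yl member. Between the two new bonds, H1-C7 is further along than H9-O2 at the transition state of the dimethoxymethyl member, and H1-C7 is further along than H9-O2 at the transition state of the oxazol-2-yl member.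

Across the whole set, on average the four forming and breaking bonds stand at 34% of their change in bond order at the transition state of the dimethoxymethyl member, and on average the four forming and breaking bonds stand at 39% of their change in bond order at the transition state of the oxazol-2-yl member. How evenly do the bonds change? The synchronicity at the transition state of the dimethoxymethyl member, 0.79, is smaller than that at the transition state of the oxazol-2-yl member, 0.85. Where on the path do these structures stand? The transition state is early in both members.

Where does the step end? The reaction energy in electronic energy between the separate, relaxed molecules of the two sides at ωB97M-V/def2-TZVP//B3LYP-D3(BJ)/def2-SVP in the gas phase for the dimethoxymethyl member, -28.0 kcal/mol, is lower than that for the oxazol-2-yl member, -25.7 kcal/mol.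

A second pair of barriers stands beside the first: the barrier in electronic energy above the separated molecules at B3LYP-D3(BJ)/def2-SVP in the gas phase for the oxazol-2-yl member, -3.0 kcal/mol, is higher than that for the dimethoxymethyl member, -7.9 kcal/mol.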